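`[N-:6]=[N+:4]=[O:2].C1CCC([C:8]2=[CH:9]CCC2)C1>>C1CCC([C@@:8]23CCC[C@@H:9]2[O:2][N:4]=[N:6]3)C1`

`[N-:6]=[N+:4]=[O:2].CC(=O)OC[C:8]1=[CH:9]CCC1>>CC(=O)OC[C@:8]12CCC[C@H:9]1[O:2][N:4]=[N:6]2`

As drawn, from left to right, either reaction is a 1,3-dipolar cycloaddition of nitrous oxide to an alkene.

One group separates the two structures, and it stands on C8, an atom that gains a bond: the cyclopentyl member has a saturated ring of five carbons there, joined through one ring carbon, and the acetoxymethyl member has a methylene carbon bearing the oxygen of an acetate ester. Everything else in the drawings is shared. Each alkene is a cyclopentene whose double bond runs between C8 and C9, and C9 carries one hydrogen. The other partner is nitrous oxide, a chain of three atoms with N4 in the middle, N6 at one end and O2 at the other; N4 bears the formal positive charge and N6 the formal negative one. In both reactions two bonds form: O2-C9 and N6-C8. Nothing leaves either molecule, and no bond breaks as drawn. C8-C9 drops to a single bond, and O2-N4 drops to a single bond. Each product has two fused rings: a new ring of five atoms, O2, N4, N6, C8 and C9, with a double bond between N4 and N6, shares C8-C9 with the carbocycle. C8 carries no hydrogen in either product, and C9 keeps its one.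

A barrier means, for both members, the height above the separated molecules; no structure is optimised anew in the solvent model: the geometries are the gas-phase ones; at 1.0 kcal/mol or less a gap counts as too close to call; the barriers are given in electronic energy, all of them at B3LYP-D3(BJ)/def2-SVP. The cyclopentyl member's barrier stands at 20.8 kcal/mol and the acetoxymethyl member's at 19.6 kcal/mol in the gas phase: the acetoxymethyl member has the lower barrier, by 1.2 kcal/mol. In a conductor-like polarizable continuum model of acetonitrile the calculation gives 20.6 kcal/mol for the cyclopentyl member and 20.4 kcal/mol for the acetoxymethyl member; at 0.2 kcal/mol apart the two are too close to call. With the change of medium the cyclopentyl member's barrier moves by -0.2 kcal/mol and the acetoxymethyl member's by +0.8 kcal/mol; the gap, the acetoxymethyl member's barrier less the cyclopentyl member's, goes from -1.2 kcal/mol to -0.2 kcal/mol: a move of 1.0 kcal/mol. Across 268 counted pairs of 236 reactions in this class, the same change of medium moves a barrier by 0.4 kcal/mol in the median and a pair's gap by 0.5 kcal/mol, sizes without sign; eight of ten gaps move by 1.0 kcal/mol or less; where the gap is called in the gas phase, in 143 pairs, the order holds in the conductor-like model of acetonitrile in 127, turns in none and is too close to call in 16; this pair is one of those counted. Turning to a further pair of the class, the estimate of the gap in the conductor-like model of acetonitrile is the gap in the gas phase, to within 1.0 kcal/mol in eight cases of ten; a barrier by itself moves by 0.4 kcal/mol in the median, no further than a gap (0.5 kcal/mol); what is counted is what the change of medium does to a pair's gap, not the error of the continuum model. This pair's gap moves by 1.0 kcal/mol, within the allowance of 1.0 kcal/mol; the pair's order, called in the gas phase, comes too close to call in the conductor-like model of acetonitrile.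

How often such an estimate holds was counted on some computed cases of the class; for further cases it may hold less often.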